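Let us begin with what the forecaster had in front of it: the structures and the bonds that change, and no number from the calculation. We write the step on the board: `C(/c1cc(c(c(C(C)(C)C)c1)[O-])C(C)(C)C)=C\c1c[n+]([O-:5])ccc1.C[CH2:9][Br:3]>>[CH2:9](C)[O:5][n+]1cc(ccc1)/C=C/c1cc(c(c(C(C)(C)C)c1)[O-])C(C)(C)C.[Br-:3]`.

As drawn, the step is an SN2 attack on an alkyl halide by an anion.

On the left, O5 is the negatively charged oxygen on the ring nitrogen of the substrate. A vinyl link joins that ring to a second ring, which carries another negatively charged oxygen between two tert-butyl groups. The bromoethane offers C9, bonded to Br3 and to a methyl group. On the right, O5-C9 forms, C9-Br3 breaks, and bromide stands as an ion.

The forecaster pictured O5 attacking C9 from the back side and expelling bromide. It reasoned that the negative charge would sit mainly on the phenolate oxygen. The forecaster argued that the meta link should keep the phenolate from pushing charge onto O5 through conjugation, so O5 would be a fairly weak nucleophile. It thought the remote negative field would help O5 through space. The forecaster reasoned that the step would have to separate charge, and that this should be costly. Bringing two molecules together should cost free energy, and ion-dipole attraction should pay part of that cost back. The forecaster concluded with one free-energy barrier from these costs. It thought the new oxygen-carbon bond would be a not especially strong one, so it expected a fairly late transition state with considerable stretching of the carbon-bromine bond. The forecaster expected O5-C9 at the saddle to stand well outside its final length and to be substantially engaged.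

Now we turn to what the calculation found.

Behind energies and geometries stands OrbMol v2, which is a neural network potential.

Gas-phase free energy (low modes treated after Grimme, at 298 K and 1 atm) is meant, counted from the isolated molecules, where nothing else is named.

How high is the climb? The calculation arrives at a barrier of 29.7 kcal/mol. The barrier belongs to a single starting conformer.

The blind forecast of 24.0 kcal/mol for the barrier turned out 5.7 kcal/mol too low.

Across the whole step we have a reaction energy that comes to 34.4 kcal/mol between the isolated, relaxed molecules of both sides.

What does the transition state look like? The three reacting atoms come out with an angle O5-C9-Br3 of 163° at the saddle.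

The charges and the Wiberg bond orders stem from GFN2-xTB.

On the board we now write O5-C9 with a bond order of 0.43 at the transition state beside C9-Br3 with a bond order of 0.42.

On the bromine side we set C9-Br3 at 1.97 Å at the path's start next to C9-Br3 at 2.57 Å at the transition state.

The forecast of 2.47 Å for C9-Br3 ended up 0.10 Å too short.

On the oxygen side we set O5-C9 at 1.46 Å at the path's product end next to O5-C9 at 1.90 Å at the transition state.

The forecast of 1.97 Å for O5-C9 turned out 0.07 Å too long. The potential approximates ωB97M-V with def2-TZVPD.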